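Notes to self on this one. The forecaster could see the structures, the bonds that change, the level, the medium and what was asked. It could see no number from the calculation: no length, no energy, no charge. The step as drawn is `C[C:1]([CH:8]=[CH2:4])=[CH2:2].C[C:6](C(=O)C(F)(F)F)=[CH2:5]>>C[C:1]1=[CH:8][CH2:4][C@:6](C)(C(=O)C(F)(F)F)[CH2:5][CH2:2]1`. As drawn, from left to right, this step is a Diels-Alder reaction. Partner A is `[CH2:4]=[CH:8][C:1](=[CH2:2])C`, which bears C1, C2, C4 and C8, and partner B is `[CH2:5]=[C:6](C)C(=O)C(F)(F)F`, which bears C5 and C6.

Reading the drawing: partner A is a chain of four carbons, C2, C1, C8 and C4, with its double bonds at C1-C2 and C4-C8 and a methyl group on C1. Partner B has its double bond at C6-C5, and C6 also carries a methyl group and the trifluoroacetyl group. C2, C4 and C5 are methylene ends. Two bonds form, C2-C5 and C4-C6, so a six-membered ring closes. In that ring C8-C1 rises to a double bond, C4-C8 drops to a single bond, C1-C2 drops to a single bond and C6-C5 drops to a single bond. C2-C5 joins two methylene ends. C4-C6 joins a methylene end to the carbon with both substituents, and C6 ends up bonded to four carbons.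

The forecaster reasoned that the trifluoroacetyl group on C6 would lower the frontier orbital energy of partner B. It expected that effect to bring the barrier down. It reasoned that the methyl group on C6 would push the barrier back up, since C6 would end up quaternary. The forecaster concluded that the two effects would offset each other in its barrier. The forecaster reasoned that C2-C5 should be the shorter bond at the transition state, since it would link the unsubstituted ends. C4-C6 was expected to be noticeably longer, since it would end on the quaternary carbon. The forecaster pictured an early transition state for this step.

Now the calculation. What does the path look like at its top? The saddle point has a single imaginary frequency of 416i cm-1, and the path runs in one stage. The reacting atoms form a ring of six atoms at this point, in the endo arrangement.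

How wide is the gap at C4-C6? The optimised structure has C4-C6 at 2.79 Å at the transition state. The forecast of 2.55 Å for C4-C6 is 0.24 Å shorter than the calculated value. And the other new bond? The same structure puts C2-C5 at 2.04 Å. The forecast of 2.20 Å for C2-C5 is 0.16 Å longer than the calculated value. For scale, the path ends with C4-C6 at 1.58 Å at the product end of the path and C2-C5 at 1.54 Å.

Bond orders come next, as a measure of how far each bond has come. The bond orders are of Wiberg's kind, in the IAO basis and the charges are IAO charges, at B3LYP-D3(BJ)/def2-SVP. The two new bonds carry a bond order of 0.14 for C4-C6 at the transition state and a bond order of 0.47 for C2-C5. Inside partner A the drawn bonds stand at a bond order of 1.26 for C8-C1, a bond order of 1.67 for C4-C8 and a bond order of 1.42 for C1-C2. Partner B has a bond order of 1.41 for C6-C5. C4-C6 has covered 14% of the way to its product bond order, while C2-C5 has covered 46% of the way to its product bond order. The two forming bonds have made 30% of their change in bond order on average, and the calculation adds a synchronicity of 0.47 at the transition state. At the transition state, C2-C5 is further along than C4-C6. Turning to the motion over the top, C4-C6 makes up 10% of the stretching of the two forming bonds in the imaginary mode, and C2-C5 makes up 90% of the stretching of the two forming bonds in the imaginary mode. Along the path C2-C5 changes before C4-C6. The blind forecast that the transition state would be early holds: the saddle point is early.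

Which way does charge move on the way up? Partner A has given up 0.19 e of charge at the transition state, and partner B has taken up 0.19 e of charge at the transition state. The frontier orbitals of the two molecules offer two pairings. The gap from the HOMO of partner B to the LUMO of partner A at B3LYP-D3(BJ)/def2-SVP, 7.1 eV, is larger than the gap from the HOMO of partner A to the LUMO of partner B at B3LYP-D3(BJ)/def2-SVP, 3.9 eV.

Now the energy of getting there. The level is ωB97M-V/def2-TZVP//B3LYP-D3(BJ)/def2-SVP in the gas phase, the energies are given in enthalpy and a barrier is counted from the separated molecules, unless something else is named. The climb splits into the cost of distorting each partner and what the partners get back from interacting. The 15.4 kcal/mol of electronic energy to distort partner A, the 12.0 kcal/mol of electronic energy to distort partner B and the electronic interaction energy of -21.0 kcal/mol between them add up to the barrier of 6.4 kcal/mol in electronic energy above the separated molecules at B3LYP-D3(BJ)/def2-SVP in the gas phase. Over the whole step, the calculation arrives at a -40.0 kcal/mol reaction energy at ωB97M-V/def2-TZVP//B3LYP-D3(BJ)/def2-SVP in the gas phase, in enthalpy, between the separate, relaxed molecules of the two sides. Does a continuum medium touch the barrier? Going from the gas phase to the SMD (solvation model based on density) continuum model of acetonitrile at B3LYP-D3(BJ)/def2-SVP, in electronic energy, moves the barrier, counted from the separated molecules, by 0.5 kcal/mol: the two values count as about the same. The other medium comes next. Going from the gas phase to the SMD (solvation model based on density) continuum model of toluene at B3LYP-D3(BJ)/def2-SVP, in electronic energy, moves the barrier, counted from the separated molecules, by 0.1 kcal/mol: the two values count as about the same. The barrier itself remains, taken through the functionals in turn. On the geometries optimised at B3LYP-D3(BJ)/def2-SVP, the saddle point's and those of the minima on both sides, the barrier in enthalpy above the separated molecules in the gas phase comes to 7.2 kcal/mol at B3LYP-D3(BJ)/def2-SVP, 12.6 kcal/mol at M06-2X/6-311+G(d,p), 13.6 kcal/mol at ωB97X-D/6-311+G(d,p), 15.8 kcal/mol at ωB97X-D/def2-TZVP and 15.6 kcal/mol at ωB97M-V/def2-TZVP. The blind forecast of 17.5 kcal/mol for the barrier in enthalpy above the separated molecules at ωB97M-V/def2-TZVP//B3LYP-D3(BJ)/def2-SVP in the gas phase lies 1.9 kcal/mol over the calculated value and counts as a hit.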